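`N[C:5](O)=[O:6].O=[C:2](O)[NH2:7]`

Student: Two molecules of the same carbamic acid join up here; how do I follow which bond does what along the way?

Tutor: Look at the ring in which everything happens. The reacting atoms C5, O6, C2 and N7 form a ring of four atoms at the transition state. C5 and O6 belong to one molecule, `N[C:5](O)=[O:6]`, where they are drawn as a carbonyl group. C2 and N7 belong to the other, `O=[C:2](O)[NH2:7]`, where N7 is the amino nitrogen on the carbonyl carbon C2. The product is `N[C:5](O)([O:6][C:2](=O)O)[NH2:7]`. Reading the two sides against each other, C5-N7 forms, O6-C2 forms, and C2-N7 breaks. The carbonyl bond C5-O6 drops to a single bond. In effect the amino group moves from C2 to C5, and O6 takes its place on C2.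

That leaves things the drawings cannot tell. How high is the climb? Where on the path does the transition state lie? And how do the three bond changes stand relative to one another at that place?

Two conventions are needed for the walk. On energies: unless something else is named, an energy here is an electronic energy at B3LYP-D3(BJ)/def2-SVP in the gas phase, and a barrier is counted from the complex of the two partners. On bonds: bond orders are Wiberg bond orders in the IAO basis.

Start at the reactant end and look at the two contacts across the ring and at the bond that still holds the amino group. In the calculation, 2% into the stretch of the path in which the bonds change, the electronic energy at B3LYP-D3(BJ)/def2-SVP in the gas phase stands at 26.9 kcal/mol above the complex of the two partners; C5-N7 is 2.40 Å long (bond order 0.04), O6-C2 is 2.43 Å long (0.02), C2-N7 is 1.37 Å long (1.13).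

Next, watch the same three distances close to the top of the profile, where the amino nitrogen sits between its old carbon and its new one. There, 51% into that stretch the energy stands at 68.4 kcal/mol; C5-N7 is 1.59 Å long (bond order 0.74), O6-C2 is 1.72 Å long (0.50), C2-N7 is 1.58 Å long (0.71).

Where exactly is the top? According to the computed path, the transition state comes at 46% of the stretch of the path in which the bonds change. As a description of its character, judged by how far the bond changes have come, the transition state is central.

Now to the question of how the bonds compare at that place. For the two new bonds, at the transition state, O6-C2 is less advanced than C5-N7. For the amino group's old and new bond, at the transition state, C2-N7 is less advanced than C5-N7. For the remaining pair, at the transition state, C2-N7 and O6-C2 are about equally far along. Each bond also has its own midpoint on the path: C5-N7 reaches half of its change at 39% of the stretch of the path in which the bonds change, while O6-C2 reaches half of its change at 53% of that stretch and C2-N7 reaches half of its change at 56% of that stretch. On the overall shape, the path runs in one stage.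

Finally, the height you asked about. The optimised saddle point corresponds to a barrier of 68.9 kcal/mol in electronic energy above the complex of the two partners at B3LYP-D3(BJ)/def2-SVP in the gas phase. Re-evaluating the energy on the same geometries yields a barrier of 64.3 kcal/mol in electronic energy above the complex of the two partners at ωB97M-V/def2-TZVP//B3LYP-D3(BJ)/def2-SVP in the gas phase.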